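The ring to look at: at the saddle point of the step `F[B-:9](F)([CH2:4][CH:6]=[CH2:2])[N+:8](Cc1ccc(Br)cc1)=[CH2:7]>>F[B:9](F)[N:8](Cc1ccc(Br)cc1)[CH2:7][CH2:2][CH:6]=[CH2:4]`, the reacting atoms B9, C4, C6, C2, C7 and N8 form a ring of six, a boat. As drawn, from left to right, this step is a transfer of the allyl group from boron to the imine carbon within the adduct of an allylborane with an imine, over a ring of six, giving an aminoborane.

Now the reactant, atom by atom. B9 is a four-coordinate boron with a formal minus charge, and it carries two fluorines, the allyl chain through C4, and N8. N8 has the formal plus charge; it is bonded to B9, to the benzylic methylene of a para-bromobenzyl group, and by a double bond to C7. C7 is a methylene end carrying two hydrogens. The allyl chain starts at C4, a methylene on boron, passes through C6, which carries one hydrogen, and ends at C2, a methylene joined to C6 by a double bond.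

Two bonds are made or lost as drawn: C2-C7 forms, and C4-B9 breaks. Three others change in the same step: C2-C6 drops to a single bond, C6-C4 rises to a double bond, and N8-C7 drops to a single bond.

In the product both formal charges are gone: B9 is a three-coordinate boron bearing two fluorines and N8, N8 is a neutral nitrogen, and C4 is the methylene end of a new butenyl chain on N8, running C7, C2, C6, C4.

Harmonic frequencies, geometries and energies all come from B3LYP-D3(BJ)/def2-SVP; an ideal gas, 1 atm, 298.15 K; both barriers are heights above the reactant at its lowest located minimum; throughout this class one molecule passes through the saddle point. A Gibbs free energy of activation adds to the electronic barrier the changes in zero-point energy, thermal enthalpy and, times minus the temperature, entropy. This step's correction, +1.0 kcal/mol, is the barrier in free energy, 13.5 kcal/mol, less the electronic barrier, 12.5 kcal/mol. Taken alone the entropy term amounts to +1.7 kcal/mol; with one molecule, translation is kept and rotation nearly so, and what changes is vibration. 192 steps counted for the class: a median correction of +1.6 kcal/mol, four in five between +1.0 kcal/mol and +2.4 kcal/mol; this step's correction lies at the lower end of that range. To estimate a further step of this class, add 1.6 kcal/mol to its electronic barrier and expect to be within 0.8 kcal/mol, as for at least four in five counted steps. Here: 12.5 kcal/mol plus 1.6 kcal/mol makes 14.1 kcal/mol, against 13.5 kcal/mol computed: 0.6 kcal/mol apart, inside the margin.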